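Let us start with what stands on the board, the reactant `C=C(C)[C:3](=[O:7])[CH:2](N)[NH:9]C`. C3 is a ketone carbon, doubly bonded to O7, and on its other side it carries an isopropenyl group. Its neighbour C2 is a carbon with one hydrogen and two nitrogens: a primary amino group and N9, which itself bears a methyl group and a hydrogen. So the carbonyl group and the methylamino group sit on adjacent carbons.

Now the product, `C=C(C)[C:3]1([NH:9]C)[O:7][CH:2]1N`. Here C3, O7 and C2 make up a three-membered ring, the isopropenyl group is still on C3, and the amino group is still on C2. The methylamino group has changed its seat. We read the changes off one by one. C2-N9 breaks. N9-C3 forms. C2-O7 forms, and that is what closes the small ring. C3-O7 drops to a single bond. The whole step is `C=C(C)[C:3](=[O:7])[CH:2](N)[NH:9]C>>C=C(C)[C:3]1([NH:9]C)[O:7][CH:2]1N`, and at the saddle point the reacting atoms C2, C3, O7 and N9 form a ring of four atoms.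

What do we want to know? How high is the climb to that saddle point? And what number does each of our levels put on it, once the structures are fixed? The saddle point and the minima on both sides of it were optimised at B3LYP-D3(BJ)/def2-SVP, and the other levels are single points on those structures. Before any energy goes on the board we write down our convention: barriers are counted from the minimum at the reactant end of the path; unless something else is named they are given in electronic energy, in the gas phase, at B3LYP-D3(BJ)/def2-SVP.

With that settled, we take the barriers level by level: keeping the structures of the saddle point and of the minima on both sides as B3LYP-D3(BJ)/def2-SVP gave them, the barrier in electronic energy above the minimum at the reactant end of the path in the gas phase is 52.0 kcal/mol at B3LYP-D3(BJ)/def2-SVP, 52.6 kcal/mol at M06-2X/def2-TZVP and 51.7 kcal/mol at ωB97M-V/def2-TZVP.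

The next question is where the product minimum lies against the reactant minimum. At the level of the geometries we find a 17.8 kcal/mol reaction energy in electronic energy between the minima at the two ends of the path at B3LYP-D3(BJ)/def2-SVP in the gas phase. The next level in our row gives a 13.5 kcal/mol reaction energy in electronic energy between the minima at the two ends of the path at M06-2X/def2-TZVP//B3LYP-D3(BJ)/def2-SVP in the gas phase. The third comes out with a 14.9 kcal/mol reaction energy in electronic energy between the minima at the two ends of the path at ωB97M-V/def2-TZVP//B3LYP-D3(BJ)/def2-SVP in the gas phase.

Now back to the barrier, this time as shifts, in the same order of levels. For the one, set against B3LYP-D3(BJ)/def2-SVP, M06-2X/def2-TZVP//B3LYP-D3(BJ)/def2-SVP moves the barrier, counted from the minimum at the reactant end of the path, by 0.6 kcal/mol, which counts as about the same, both in electronic energy in the gas phase. For the other, set against B3LYP-D3(BJ)/def2-SVP, ωB97M-V/def2-TZVP//B3LYP-D3(BJ)/def2-SVP moves the barrier, counted from the minimum at the reactant end of the path, by 0.3 kcal/mol, which counts as about the same, both in electronic energy in the gas phase.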